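`[C-:3]#[O+:7].[H]/N=C(/N)[N:4](C)/[CH:2]=N\[H]`

C3-C2 and N4-C3 have to be made and N4-C2 has to be broken in `[C-:3]#[O+:7].[H]/N=C(/N)[N:4](C)/[CH:2]=N\[H]>>[H]/N=C(/N)[N:4](C)[C:3](=[O:7])/[CH:2]=N\[H]`. The class of this step gathers steps that start from two molecules, drawn from a public data set and recomputed alike, in each of which, as here, a carbon-carbon bond forms, a carbon-nitrogen bond forms, a carbon-nitrogen bond breaks and a carbon-oxygen triple bond becomes a double bond. Of a structure only the changing bonds, and which of them have an atom in common, decide on membership; 10 non-hydrogen atoms is the largest member's size. One molecule is carbon monoxide, with C3 joined to O7 by a triple bond, a negative formal charge on C3 and a positive formal charge on O7. The other is an open chain built around N4, a nitrogen with three carbon neighbours: a methyl group, the carbon of an amidine unit that carries an amino group and an imine nitrogen, and C2. C2 bears one hydrogen and a double bond to an imine nitrogen, which in turn bears a hydrogen. In the step, C3 enters between N4 and C2. At the saddle point three of the four labelled atoms form a ring, and the other lies outside it. The new unit in the product is a carbonyl group at C3, which now bears O7, N4 and C2. N4 is now an amide nitrogen, and C2 carries C3 in place of N4. The formal charges of carbon monoxide are gone. Counted from the separated molecules: electronic energies, gas phase, geometries from B3LYP-D3(BJ)/def2-SVP throughout. Between B3LYP-D3(BJ)/def2-SVP and ωB97M-V/def2-TZVP this step's barrier moves by +9.9 kcal/mol: from 63.7 kcal/mol to 73.6 kcal/mol. Its class, 68 steps computed alike, has a median of +8.7 kcal/mol for that change, with eight of ten from +6.4 kcal/mol to +11.5 kcal/mol: this step lies inside that span. An estimate for a next step of the class computed alike: its barrier at B3LYP-D3(BJ)/def2-SVP and the class's median on top, 2.8 kcal/mol either way, for the barrier at ωB97M-V/def2-TZVP; eight of ten or more of the counted steps bear that out. For this step the sum of 63.7 kcal/mol and the median is 72.4 kcal/mol; the barrier at ωB97M-V/def2-TZVP is 73.6 kcal/mol, 1.2 kcal/mol away, within the allowance; without the median the distance is 9.9 kcal/mol. This step belongs to the 68 steps counted.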